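Notes to self, crotyl ether case. Both paths leave from the same molecule, `C/[CH:11]=[CH:8]/[CH2:2][O:5][c:1]1[cH:12][cH:7][c:3](-c2ccoc2)[cH:13][cH:9]1`: a benzene ring with the crotyl ether oxygen on C1 and a furan ring on C3, para to it. The furan ring holds no labelled atom.

Drawn for the chair path, the change is `C/[CH:11]=[CH:8]/[CH2:2][O:5][c:1]1[cH:12][cH:7][c:3](-c2ccoc2)[cH:13][cH:9]1>>C[C@@H:11]([CH:8]=[CH2:2])[C@@H:12]1[C:1](=[O:5])[CH:9]=[CH:13][C:3](c2ccoc2)=[CH:7]1`. Labels to keep straight: C2 is the methylene carbon on O5, C8 and C11 are the alkene carbons, and C11 carries the methyl group. C12 is the ring carbon next to C1, and C7 sits between C12 and C3.

On both paths, in the same step, C12-C11 forms and O5-C2 breaks. C1-O5 rises to a double bond, C2-C8 rises to a double bond, and C8-C11 drops to a single bond. This is a Claisen rearrangement stopping at the dienone, with C12 still carrying its hydrogen. The six atoms O5, C2, C8, C11, C12 and C1 make up the ring in which the bonds form and break. Outside that ring, C12-C7 drops to a single bond and C7-C3 gains double-bond character.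

The forming and breaking bonds are the same on both paths, and the fork goes by name. At the saddle point the chair path has those six atoms roughly as in the chair form of cyclohexane, the boat path roughly as in its boat form. In the products the difference is at C11: the chair path leads to `[CH2:2]=[CH:8][C@H:11](C)[C@H:12]1[CH:7]=[C:3](c2ccoc2)[CH:13]=[CH:9][C:1]1=[O:5]` and the boat path to `[CH2:2]=[CH:8][C@@H:11](C)[C@H:12]1[CH:7]=[C:3](c2ccoc2)C=C[C:1]1=[O:5]`. These two are drawn with opposite configuration at C11 and the same configuration at C12.

Open questions: how far has each bond come at each saddle point, how high is each barrier, and what sets the two transition states apart?

For the progress of the bonds, the bond orders are of Wiberg's kind, in the IAO basis, at B3LYP-D3(BJ)/def2-SVP. Chair path: O5-C2 has made 76% of its change in bond order at the chair transition state. And the new bond? At the chair transition state, O5-C2 is further along than C12-C11. Boat path, same two questions: O5-C2 has made 83% of its change in bond order at the boat transition state. Then the new bond again: at the boat transition state, C12-C11 is less advanced than O5-C2. Where do these saddle points stand along their paths? The transition state is central in both paths.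

Now the heights. Energies are given in electronic energy at ωB97M-V/def2-TZVP//B3LYP-D3(BJ)/def2-SVP in the gas phase, unless something else is named, and a barrier is counted from the reactant at its lowest located minimum. Across the fork, going from the boat path to the chair path lowers the barrier in electronic energy above the reactant at its lowest located minimum at ωB97M-V/def2-TZVP//B3LYP-D3(BJ)/def2-SVP in the gas phase by 2.9 kcal/mol, from 43.1 kcal/mol to 40.2 kcal/mol. Verdict of the calculation: the chair path is favoured over the boat path, of the paths computed. And the two end points? The reaction energy in electronic energy between the reactant and the product, each at its lowest located minimum at ωB97M-V/def2-TZVP//B3LYP-D3(BJ)/def2-SVP in the gas phase on the boat path, 10.8 kcal/mol, and that on the chair path, 10.0 kcal/mol, are about the same.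

What sets the two transition states apart? Start with the bond that breaks: the share of its change in bond order that O5-C2 has made at the boat transition state, 83%, is larger than that at the chair transition state, 76%. Next, the balance between the two bonds: the synchronicity at the boat transition state, 0.60, is smaller than that at the chair transition state, 0.68. For the remaining shares, the two paths are about the same in the mean share of their change in bond order that the two forming and breaking bonds have made and the share of its change in bond order that C12-C11 has made, all at the transition state.

How far does the gap hang on the method? The barrier in electronic energy above the reactant at its lowest located minimum at B3LYP-D3(BJ)/def2-SVP in the gas phase on the boat path, 36.0 kcal/mol, is higher than that on the chair path, 34.1 kcal/mol.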